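Which bonds have to be made and which broken in `CC(C)[C@@H]1[C@H](C)[C@@H:3]2[CH:5]=[CH:6][C@H:7]1[N:9]=[N:2]2>>CC(C)[C@@H]1[C@H](C)[CH:3]=[CH:5][CH:6]=[CH:7]1.[N:2]#[N:9]`? You break C3-N2 and N9-C7, and you join no pair of atoms that were apart. The step drawn here, read from left to right, is a retro-Diels-Alder loss of dinitrogen from the bicyclic adduct of an azine and an alkene.

Now read the left side with me. What is `CC(C)[C@@H]1[C@H](C)[C@@H:3]2[CH:5]=[CH:6][C@H:7]1[N:9]=[N:2]2`? It is a bicycle: C3 and C7 are its two bridgehead carbons, and three bridges of two atoms each run between them. One bridge is N2 and N9, joined by a double bond. The second is C5 and C6, also joined by a double bond. The third is a pair of unlabelled saturated carbons: the one bonded to C3 carries a methyl group, and the one bonded to C7 carries an isopropyl group. C3, C5, C6 and C7 each carry one hydrogen.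

What do you find on the right? Two molecules. `[N:2]#[N:9]` is dinitrogen, built from N2 and N9, and N2-N9 is a triple bond there. `CC(C)[C@H]1[CH:7]=[CH:6][CH:5]=[CH:3][C@H]1C` is a ring of six carbons that holds C3, C5, C6, C7 and the two substituted carbons. In that ring, C3-C5 rises to a double bond, C7-C6 rises to a double bond, and C6-C5 drops to a single bond.

All energies are electronic energies in the gas phase; by reaction energy is meant the difference between the separate, relaxed molecules of the two sides; the two levels differ in how the energy is computed, not in the structures: the geometries are those of B3LYP-D3(BJ)/def2-SVP. This step's reaction energy is -35.9 kcal/mol at B3LYP-D3(BJ)/def2-SVP and -38.7 kcal/mol at ωB97M-V/def2-TZVP; the shift is -2.8 kcal/mol. Over 538 counted steps of this class, the shift has its median at -3.1 kcal/mol; -3.6 kcal/mol to -2.4 kcal/mol holds eight of ten; among those counted, this step lies inside that span. For a further step of this class, the class's rule gives that step's reaction energy at ωB97M-V/def2-TZVP as the one at B3LYP-D3(BJ)/def2-SVP less 3.1 kcal/mol, with a margin of 0.7 kcal/mol, as far as that span reaches from the median; such a margin covers the move from one level to the other and says nothing of the error left at the second. This step by the rule: -35.9 kcal/mol less 3.1 kcal/mol comes to -39.0 kcal/mol, where ωB97M-V/def2-TZVP gives -38.7 kcal/mol; the two values lie 0.3 kcal/mol apart, inside the margin.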